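`C1COC([CH2:5][OH:4])O1.C1CC1[N:3]=[CH2:1]>>C1COC([CH:5]=[O:4])O1.C1CC1[NH:3][CH3:1]`

`Fc1ccccc1[CH2:5][OH:4].C1CC1[N:3]=[CH2:1]>>Fc1ccccc1[CH:5]=[O:4].C1CC1[NH:3][CH3:1]`

Read from left to right, both reactions drawn here are of one class: each is an uncatalysed transfer of two hydrogens from an alcohol to an imine.

The 1,3-dioxolan-2-yl member and the 2-fluorophenyl member share their imine, `[CH2:1]=[N:3]C1CC1`, in which the terminal methylene carbon C1 is doubly bonded to N3 and N3 carries a cyclopropyl ring. They also share the reacting part of the alcohol: the carbon C5 bears the oxygen O4 and the hydrogen H5, and O4 bears the hydrogen H4. In both reactions, H5-C1 forms, H4-N3 forms, H5-C5 breaks and O4-H4 breaks. C5-O4 rises to a double bond, and C1-N3 drops to a single bond.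

The one group that is changed stands directly on C5, an atom that loses a bond to H5. In the 1,3-dioxolan-2-yl member, C5 is attached to the carbon lying between the two oxygens of a saturated five-membered ring. In the 2-fluorophenyl member, C5 is attached to a benzene ring, and fluorine occupies the ring position adjacent to that attachment.

The products are the aldehydes `[O:4]=[CH:5]C1OCCO1` and `[O:4]=[CH:5]c1ccccc1F`, with C5 as the carbonyl carbon, and, in both reactions, the secondary amine `[CH3:1][NH:3]C1CC1`. In this amine, N3 carries the former H4, the cyclopropyl ring and a methyl group containing C1 and H5.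

The two barriers have the same kind of zero: the separated molecules; the energies at both levels rest on the geometries optimised at B3LYP-D3(BJ)/def2-SVP; two barriers that lie 1.0 kcal/mol or less apart count as too close to call; the numbers compared are electronic energies in the gas phase.

The 1,3-dioxolan-2-yl member's barrier stands at 18.8 kcal/mol and the 2-fluorophenyl member's at 17.0 kcal/mol at B3LYP-D3(BJ)/def2-SVP; the gap is 1.8 kcal/mol, and the lower barrier is the 2-fluorophenyl member's.

At ωB97M-V/def2-TZVP, the 1,3-dioxolan-2-yl member has a barrier of 29.7 kcal/mol and the 2-fluorophenyl member one of 27.6 kcal/mol; the 2-fluorophenyl member's is the lower by 2.1 kcal/mol.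

Going from B3LYP-D3(BJ)/def2-SVP to ωB97M-V/def2-TZVP, the barrier of the 1,3-dioxolan-2-yl member moves by +10.9 kcal/mol, that of the 2-fluorophenyl member by +10.6 kcal/mol; with its sign, as the 2-fluorophenyl member's barrier less the 1,3-dioxolan-2-yl member's, the gap reads -1.8 kcal/mol and then -2.1 kcal/mol: a move of 0.3 kcal/mol.

With 192 pairs of 189 reactions of this class counted, the same change of level moves a barrier by 11.0 kcal/mol in the median and a pair's gap by 0.3 kcal/mol, sizes without sign; eight of ten gaps move by 0.7 kcal/mol or less; of the 103 pairs whose gap is called at B3LYP-D3(BJ)/def2-SVP, the order at ωB97M-V/def2-TZVP is the same in 89, the reverse in none and too close to call in 14; the class's count takes in this pair too.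

Should a further pair of this class come up, the gap at B3LYP-D3(BJ)/def2-SVP stands for the gap at ωB97M-V/def2-TZVP, give or take 0.7 kcal/mol in eight cases of ten; a barrier by itself moves by 11.0 kcal/mol in the median, at least twice as far as a gap (0.3 kcal/mol); the 0.7 kcal/mol comes from the spread of the gaps' moves and says nothing of the error of either level.

The gap of this pair moves by 0.3 kcal/mol, which lies within the 0.7 kcal/mol that covers eight cases of ten; the 2-fluorophenyl member has the lower barrier at B3LYP-D3(BJ)/def2-SVP and at ωB97M-V/def2-TZVP alike: the order holds.

How often such an estimate holds was counted on some computed cases of the class; for further cases it may hold less often.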